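Groups at the reacting atoms, straight off the reactant `CC(C)(C)O/[C:6]([C:3](C)=[O:2])=[C:7](\C)[CH3:8]`: C6 carries a tert-butoxy group, C3 carries a methyl group and the carbonyl oxygen O2, and C7 holds two methyl groups, one of them C8 with its hydrogen H8. The product side is `CC(C)(C)O/[C:6](=[C:3](\C)[OH:2])[C:7](C)=[CH2:8]`. The step drawn here, read from left to right, is a [1,5] sigmatropic shift of hydrogen from a methyl group, cis to the carbonyl group, to the oxygen of an enone or enal, giving a dienol.

The reacting chain runs O2, C3, C6, C7, C8. In the reactant, an enone, O2 is double-bonded to C3, C3 is singly bonded to C6, C6 is double-bonded to C7, and C7 is singly bonded to C8. O2 has no hydrogen on this side, and C8 has three. New on the product side is the H8-O2 bond, which makes O2 a hydroxyl oxygen on C3. Gone is the H8-C8 bond: H8 passes from C8 to O2, and C8 is left with two hydrogens as a methylene end. C8-C7 rises to a double bond. C6-C3 also rises to a double bond, which puts the tert-butoxy carbon C6 into an enol unit with C3. C7-C6 drops to a single bond, and C3-O2 drops to a single bond.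

A reaction energy is the difference between the reactant and the product, each at its lowest located minimum; all energies are electronic energies in the gas phase; one set of geometries, optimised at B3LYP-D3(BJ)/def2-SVP, serves both levels. The reaction energy of this step is 10.0 kcal/mol at M06-2X/def2-TZVP, 11.4 kcal/mol at ωB97M-V/def2-TZVP: the reaction energy shifts by +1.4 kcal/mol. In this class, with 153 steps counted, the shift has a median of +1.8 kcal/mol, eight of ten from +1.5 kcal/mol to +2.0 kcal/mol; this step is among those counted and lies under that span. With a further step of this class in hand, the estimate of the reaction energy at ωB97M-V/def2-TZVP is the value at M06-2X/def2-TZVP plus 1.8 kcal/mol, give or take 0.3 kcal/mol, that span's farthest reach from its median; what the margin covers is the shift's spread among the counted steps, not the error of either level. Applied to this step, the rule turns 10.0 kcal/mol into 11.8 kcal/mol (plus 1.8 kcal/mol); the calculation at ωB97M-V/def2-TZVP has 11.4 kcal/mol, a gap of 0.4 kcal/mol, outside the margin.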